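Of the two bonds this step has to make, which one moves first? The drawing: `COC(=O)[C:1]#[N+:9][S-:3].C/[CH:8]=[N:4]/c1ccccc1>>COC(=O)[C:1]1=[N:9][S:3][C@@H:8](C)[N:4]1c1ccccc1`. As drawn, from left to right, this step is a 1,3-dipolar cycloaddition of a nitrile sulfide to an imine. Partner A is `COC(=O)[C:1]#[N+:9][S-:3]`, which bears C1, S3 and N9, and partner B is `C/[CH:8]=[N:4]/c1ccccc1`, which bears N4 and C8.

Reading the structures: in partner A, C1 carries the ester group and is bonded to N9, and N9 is bonded to S3. In partner B, C8 carries a methyl group and N4 a phenyl group. C1-N4 and S3-C8 form. C1-N9 is drawn triple on the left and double on the right; N4-C8 is drawn double on the left and single on the right. The product is a five-membered ring.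

Open questions. Does one saddle point lead all the way to the ring, or does an intermediate sit between the two bond formations? How far has each new bond come at the saddle point? Which partner gives electrons, and what does it cost to bend each one into shape?

The path runs in one stage, and its saddle point has a single imaginary frequency of 263i cm-1. The optimised structure there has lengths of 2.02 Å for C1-N4 and 3.02 Å for S3-C8 at the transition state. Set those beside the ring: C1-N4 measuring 1.40 Å at the product end of the path and S3-C8 measuring 1.87 Å.

Bond orders are Wiberg bond orders in the IAO basis and charges are IAO charges, at B3LYP-D3(BJ)/def2-SVP. How far has each bond come? C1-N4 has made 30% of its change in bond order at the transition state, and S3-C8 has made 14% of its change in bond order. The bond order of C1-N4 at the transition state, 0.33, is larger than that of S3-C8, 0.13. On the sequence, along the path C1-N4 changes before S3-C8. The imaginary mode tells the same part of the story from another angle: of the stretching of the two forming bonds in the imaginary mode, C1-N4 makes up 86%. Where between the two ends does the saddle point lie? This is an early transition state: the two forming bonds have made 22% of their change in bond order on average at the transition state.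

The setting, unless another is named: free energy (low modes after Grimme, 1 atm), ωB97M-V/def2-TZVP//B3LYP-D3(BJ)/def2-SVP, the gas phase, with a barrier measured from the complex of the two partners.

Now the electrons. The gap from the HOMO of partner B to the LUMO of partner A at B3LYP-D3(BJ)/def2-SVP, 3.8 eV, is smaller than the gap from the HOMO of partner A to the LUMO of partner B at B3LYP-D3(BJ)/def2-SVP, 5.6 eV. The imine nitrogen has a charge of -0.27 e on N4 at the reactant end of the path, then a charge of -0.20 e on N4 at the transition state.

What does the bending cost? The electronic distortion energy of partner B at B3LYP-D3(BJ)/def2-SVP in the gas phase, 1.3 kcal/mol, is smaller than that of partner A, 12.4 kcal/mol. Against that stands an electronic interaction energy of -17.4 kcal/mol between the two distorted partners at the transition state at B3LYP-D3(BJ)/def2-SVP in the gas phase.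

How high is the climb? The calculation gives a barrier that comes to 10.6 kcal/mol above the complex of the two partners, in free energy (low modes after Grimme, 1 atm) at ωB97M-V/def2-TZVP//B3LYP-D3(BJ)/def2-SVP in the gas phase.

And where does the step end? The path closes with a reaction energy of -35.6 kcal/mol between the minima at the two ends of the path, in free energy (low modes after Grimme, 1 atm) at ωB97M-V/def2-TZVP//B3LYP-D3(BJ)/def2-SVP in the gas phase.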